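`COc1cccc([S@:5]([CH2:3][CH:4]=[CH2:6])=[O:8])c1`

C6-O8 has to be made and C3-S5 has to be broken, and you can read both off the reaction as drawn: `COc1cccc([S@:5]([CH2:3][CH:4]=[CH2:6])=[O:8])c1>>COc1cccc([S:5][O:8][CH2:6][CH:4]=[CH2:3])c1`. As drawn, from left to right, this step is a [2,3]-sigmatropic rearrangement of an allylic sulfoxide or selenoxide (the Mislow-Evans type). What are you looking at on the left? The reactant is a sulfoxide. Its sulfur, S5, carries three groups: the oxygen O8, drawn with a double bond to it; a benzene ring; and an allyl group attached through its methylene carbon C3. The drawing marks S5 as a stereocentre. The benzene ring bears one methoxy group, meta to S5, and that ring and its methoxy group pass through the step unchanged. Now walk along the allyl chain. C3 is joined to C4, a carbon with one hydrogen, and C4 is joined by a double bond to C6, the terminal methylene carbon. How many atoms take part? Five: S5, O8, C6, C4 and C3, and at the saddle point these reacting atoms form a ring of five atoms. Which bonds change besides the two you began with? There are three: C4-C3 rises to a double bond, C6-C4 drops to a single bond, and S5-O8 drops to a single bond. What is new in the product? O8 now bridges S5 and C6, and S5 bears O8 and the benzene ring alone, with no stereocentre marked. The allyl group is attached through the carbon at its other end, C6, and C3 is now the terminal methylene carbon of the new double bond. Gas phase, electronic energies, barriers from the reactant at its lowest located minimum; the geometries come from B3LYP-D3(BJ)/def2-SVP. This step's barrier reads 13.1 kcal/mol at B3LYP-D3(BJ)/def2-SVP and 18.9 kcal/mol at B3LYP-D3(BJ)/def2-TZVP, a move by +5.8 kcal/mol. That move has a median of +5.9 kcal/mol in its class (99 steps computed alike) and runs from +2.4 kcal/mol to +7.2 kcal/mol in eight of ten: this step lies inside that span. A next step of this class computed alike: its barrier at B3LYP-D3(BJ)/def2-SVP plus the class's median, give or take 3.5 kcal/mol, is what to expect at B3LYP-D3(BJ)/def2-TZVP: it held in eight of ten or more of these steps. On this step itself 13.1 kcal/mol with the median added gives 19.0 kcal/mol, 0.1 kcal/mol from the 18.9 kcal/mol at B3LYP-D3(BJ)/def2-TZVP: within that allowance; taken as it is, the barrier at B3LYP-D3(BJ)/def2-SVP misses that at B3LYP-D3(BJ)/def2-TZVP by 5.8 kcal/mol; this step is itself among the 99 steps counted.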